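For this step, `CC(C)[CH:2]=[O+:8][BH-:3](C)C>>CC(C)[CH2:2][O:8][B:3](C)C`, how far along its path does the saddle point lie, and does that go with others of its kind?

Two bonds have to be settled: H3-C2 forms and B3-H3 breaks. Beside them, C2-O8 drops to a single bond. As drawn, from left to right, this step is a hydride shift from boron to carbon in the Lewis adduct of a borane and a carbonyl compound.

Let us read the left side atom by atom. The carbonyl part is isobutyraldehyde: C2 is the carbonyl carbon, it carries one hydrogen of its own and an isopropyl group, and it is doubly bound to O8. The borane part is dimethylborane: B3 carries two methyl groups and H3. O8 is the link between the two parts, bound to C2 on one side and to B3 on the other. Four groups stand on B3 in this adduct, namely the two methyl groups, H3 and O8, and the drawing gives B3 a formal negative charge and O8 a formal positive one.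

Now the right side. The product is isobutoxydimethylborane. C2 now carries two hydrogens, one of them the former H3, along with the isopropyl group and O8, and its bond to O8 is single. B3 keeps its two methyl groups and O8, three groups in all, and the formal charges are gone from both B3 and O8. The drawing shows B3-O8 as a single bond on both sides.

So H3 leaves B3 and arrives on C2. These two atoms are bonded to each other in neither structure; both are neighbours of O8, and H3 passes from one neighbour of O8 to the other. The isopropyl group beside C2 and the two methyl groups on B3 come through the step as drawn. The branching carbon of the isopropyl group stands directly next to C2 and carries two methyl groups of its own.

The calculation followed the path from the saddle point down to both ends, with the adduct on one side and isobutoxydimethylborane on the other. What remains to ask is where H3-C2 and B3-H3 stand at the saddle point.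

Energies are electronic, at B3LYP-D3(BJ)/def2-SVP in the gas phase, counted from the minimum at the reactant end of the path; how far a bond has come means the share made of its change in Wiberg bond order between the path's two ends. This step's barrier is 10.6 kcal/mol and its reaction energy -46.7 kcal/mol. The saddle point in numbers: H3-C2 1.94 Å (bond order 0.09) and B3-H3 1.25 Å (bond order 0.80). At the saddle point the two forming and breaking bonds have come 12% of their way on the mean; its class, 85 steps computed alike, has a median of 10%, with eight of ten from 4% to 14%: this step lies inside that span. These steps split at their median reaction energy, -37.5 kcal/mol: the more downhill half has its saddle points at a median of 12%, the other half at 10%: 2 points apart, the more downhill half the further along, but step by step the tie is weak (a correlation of -0.16 between reaction energy and progress; short of -0.50): in this class the two halves do not part clearly; this step is of the more downhill half. The 116 classes computed alike, cut in three by their median reaction energies: in the most downhill third (-107.7 kcal/mol to -31.9 kcal/mol) the classes' saddle points lie at a median of 27%, in the middle third at 40%, in the third at the uphill end (-6.0 kcal/mol to +37.8 kcal/mol) at 51%; this step's class, at -37.5 kcal/mol, is of the first third; for related steps textbooks know this direction, the more downhill the earlier the saddle point, as the Hammond postulate; inside this step's own class, as said, the halves do not show it. In this step's class the bonds have come within 6 points of the class's median in eight of ten or more of the steps: so much to allow for on a next step of the class.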